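The step `CC(=O)OC[C:9]1=[CH:3][N:4](C)[C:1](=[O:10])[C:7]1=[O:8]>>CC(=O)OC[C:9](/[CH:3]=[N:4]/C)=[C:7]=[O:8].[C-:1]#[O+:10]` asks for two bonds to break, N4-C1 and C1-C7, and for none to form. As drawn, from left to right, this step is a loss of carbon monoxide from a pyrrole-2,3-dione to an imidoylketene.

The ring as drawn has five atoms: C1, C7, C9, C3 and N4. C1 carries O10, and the pair leaves as carbon monoxide. C7 keeps O8, C9 keeps the side chain with the ester group, and N4 keeps its methyl group. In the open chain, C7-C9 rises to a double bond, C9-C3 drops to a single bond and N4-C3 gains double-bond character, while in the carbon monoxide C1-O10 rises to a triple bond. How high is the saddle point on the way from the ring to these two fragments? And how far does that height depend on the kind of energy quoted for one and the same structure?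

Unless something else is named, an energy here is an electronic energy at ωB97M-V/def2-TZVP on geometries from B3LYP-D3(BJ)/def2-SVP in the gas phase and a barrier is counted from the reactant at its lowest located minimum. For this loss of carbon monoxide the calculation gives a barrier of 42.6 kcal/mol above the reactant at its lowest located minimum, in electronic energy at ωB97M-V/def2-TZVP//B3LYP-D3(BJ)/def2-SVP in the gas phase. Every value that comes next belongs to this one saddle point. The bare electronic figure is the starting place, and the first term to enter is vibrational. Zero-point energy is the vibrational energy that a molecule keeps even in its lowest vibrational state. Once it enters, the step shows a barrier of 39.0 kcal/mol above the reactant at its lowest located minimum, in electronic energy with zero-point energy at ωB97M-V/def2-TZVP//B3LYP-D3(BJ)/def2-SVP in the gas phase. Next in line is the enthalpy, with a barrier of 39.9 kcal/mol above the reactant at its lowest located minimum, in enthalpy at ωB97M-V/def2-TZVP//B3LYP-D3(BJ)/def2-SVP in the gas phase.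

What happens at the free energy? The harmonic treatment yields a barrier of 37.4 kcal/mol above the reactant at its lowest located minimum, in free energy (harmonic, 1 atm) at ωB97M-V/def2-TZVP//B3LYP-D3(BJ)/def2-SVP in the gas phase. With the low modes treated after Grimme, the free energy comes out as a barrier of 38.0 kcal/mol above the reactant at its lowest located minimum, in free energy (low modes after Grimme, 1 atm) at ωB97M-V/def2-TZVP//B3LYP-D3(BJ)/def2-SVP in the gas phase. The standard state is the remaining choice. In the harmonic treatment, the change of standard state gives a barrier of 37.4 kcal/mol above the reactant at its lowest located minimum, in free energy (harmonic, 1 M) at ωB97M-V/def2-TZVP//B3LYP-D3(BJ)/def2-SVP in the gas phase. In the Grimme treatment, it gives a barrier of 38.0 kcal/mol above the reactant at its lowest located minimum, in free energy (low modes after Grimme, 1 M) at ωB97M-V/def2-TZVP//B3LYP-D3(BJ)/def2-SVP in the gas phase.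

Where does the step lead? The step carries a reaction energy of 28.1 kcal/mol between the minima at the two ends of the path, in electronic energy at ωB97M-V/def2-TZVP//B3LYP-D3(BJ)/def2-SVP in the gas phase. The calculation also has a reaction energy of 37.0 kcal/mol between the minima at the two ends of the path, in electronic energy at B3LYP-D3(BJ)/def2-SVP in the gas phase.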